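Drawn with its labels, `C[C:9]1=[CH:4][CH2:3][C:1](c2c(F)c(F)c(F)c(F)c2F)=[CH:7][CH2:11]1` is a six-membered ring with a methyl group on C9 and a pentafluorophenyl group on C1. Two ring carbons bear two hydrogens each: C3, bonded to C1 and C4, and C11, bonded to C9 and C7. The step as drawn is `C[C:9]1=[CH:4][CH2:3][C:1](c2c(F)c(F)c(F)c(F)c2F)=[CH:7][CH2:11]1>>C[c:9]1[cH:4][cH:3][c:1](-c2c(F)c(F)c(F)c(F)c2F)[cH:7][cH:11]1.[H][H]`. As drawn, from left to right, this step is a loss of dihydrogen from a cyclohexa-1,4-diene to an arene. One hydrogen, H3, leaves C3 and another, H11, leaves C11: the bonds H3-C3 and C11-H11 break, and H3-H11 forms. In the ring, C3-C4, C3-C1, C9-C11 and C11-C7, drawn single in the diene, gain double-bond character in the arene.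

The saddle point of this step and the minima on both sides were optimised at B3LYP-D3(BJ)/def2-SVP; each further level discussed here is a single point on those geometries. How high does the saddle point stand above the diene, how do the two ends of the path compare in energy, and how far do these numbers differ from level to level?

The level is B3LYP-D3(BJ)/def2-SVP in the gas phase and the energies are given in electronic energy, unless something else is named; a barrier is counted from the minimum at the reactant end of the path. On that footing the calculation arrives at a barrier in electronic energy above the minimum at the reactant end of the path at B3LYP-D3(BJ)/def2-SVP in the gas phase that comes to 46.3 kcal/mol. For the overall step there is a reaction energy in electronic energy between the minima at the two ends of the path at B3LYP-D3(BJ)/def2-SVP in the gas phase that comes to -1.7 kcal/mol.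

The first single point leaves out the dispersion term, and for it the calculation has a barrier in electronic energy above the minimum at the reactant end of the path at B3LYP/def2-SVP//B3LYP-D3(BJ)/def2-SVP in the gas phase that comes to 48.7 kcal/mol. Its counterpart for the overall step is a reaction energy in electronic energy between the minima at the two ends of the path at B3LYP/def2-SVP//B3LYP-D3(BJ)/def2-SVP in the gas phase that comes to -1.6 kcal/mol. At B3LYP-D3(BJ)/def2-SVP, in electronic energy, the D3(BJ) dispersion term lowers the barrier, counted from the minimum at the reactant end of the path, by 2.4 kcal/mol.

A change of basis set with the dispersion term kept comes next, and it brings a barrier in electronic energy above the minimum at the reactant end of the path at B3LYP-D3(BJ)/6-31G(d)//B3LYP-D3(BJ)/def2-SVP in the gas phase that comes to 48.9 kcal/mol. The same single point has a reaction energy in electronic energy between the minima at the two ends of the path at B3LYP-D3(BJ)/6-31G(d)//B3LYP-D3(BJ)/def2-SVP in the gas phase that comes to -2.2 kcal/mol. Going from B3LYP-D3(BJ)/def2-SVP to B3LYP-D3(BJ)/6-31G(d)//B3LYP-D3(BJ)/def2-SVP, in electronic energy in the gas phase, raises the barrier, counted from the minimum at the reactant end of the path, by 2.6 kcal/mol.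

Two single points remain, on one further functional with two basis sets. The first of them returns a barrier in electronic energy above the minimum at the reactant end of the path at ωB97X-D/def2-SVP//B3LYP-D3(BJ)/def2-SVP in the gas phase that comes to 51.8 kcal/mol, alongside a reaction energy in electronic energy between the minima at the two ends of the path at ωB97X-D/def2-SVP//B3LYP-D3(BJ)/def2-SVP in the gas phase that comes to 3.4 kcal/mol. Going from B3LYP-D3(BJ)/def2-SVP to ωB97X-D/def2-SVP//B3LYP-D3(BJ)/def2-SVP, in electronic energy in the gas phase, raises the barrier, counted from the minimum at the reactant end of the path, by 5.5 kcal/mol. The second returns a barrier in electronic energy above the minimum at the reactant end of the path at ωB97X-D/6-311+G(d,p)//B3LYP-D3(BJ)/def2-SVP in the gas phase that comes to 52.5 kcal/mol, alongside a reaction energy in electronic energy between the minima at the two ends of the path at ωB97X-D/6-311+G(d,p)//B3LYP-D3(BJ)/def2-SVP in the gas phase that comes to 2.8 kcal/mol. Going from B3LYP-D3(BJ)/def2-SVP to ωB97X-D/6-311+G(d,p)//B3LYP-D3(BJ)/def2-SVP, in electronic energy in the gas phase, raises the barrier, counted from the minimum at the reactant end of the path, by 6.2 kcal/mol.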